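Question: for the addition shown as `COC(=O)[C:3](C)=[N+:5]=[N-:4].[CH:2]#[CH:7]>>COC(=O)[C@:3]1(C)[N:5]=[N:4][CH:7]=[CH:2]1`, how high is the barrier, how long are the two new bonds at the saddle point, and where on the path does that saddle point lie?

The forecaster thought at once of a single ring closure. It pictured the three-atom unit C3, N5, N4 adding across the triple bond of the other molecule. The forecaster reasoned that the partners give up only pi bonding while two sigma bonds are won, so the step should release energy. From that it inferred that the transition state should be early, with both new bonds still stretched. The forecaster judged that the ester group on C3 would make the carbon end less nucleophilic, and it thought that the methyl group would push some electron density back. The carbon end was expected to be the closer of the two contacts, so that the distance guessed for C3-C2 was the shorter one and that for N4-C7 the longer one. The forecaster argued that an unsubstituted alkyne should be a poorer partner than an activated one, and it concluded that the barrier should be of middling height.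

Now the calculation, beginning with the names: partner A is `COC(=O)[C:3](C)=[N+:5]=[N-:4]`, which bears C3, N4 and N5, and partner B is `[CH:2]#[CH:7]`, which bears C2 and C7. As drawn, C3-C2 forms and N4-C7 forms, and the product holds a ring of five atoms. On the course of the reaction, the path runs in one stage, and the reacting atoms form a ring of five atoms at the saddle point, with the ester carbonyl group in the s-trans arrangement relative to the C3-N5 double bond. That stationary point carries a single imaginary frequency of 500i cm-1.

The geometry comes next. The optimised structure has C3-C2 measuring 2.21 Å at the transition state. The forecast of 2.30 Å for C3-C2 came out 0.09 Å too long, which counts as a hit. The other contact appears as N4-C7 measuring 2.26 Å. For this second distance, the forecast of 2.45 Å for N4-C7 came out 0.19 Å too long.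

How far have the bonds come at that point? A definition is needed here: by bond order is meant the Wiberg bond order in the IAO basis, by charge the IAO charge, at B3LYP-D3(BJ)/def2-SVP. In these terms C3-C2 stands at 31% of its change in bond order at the transition state, and N4-C7 stands at 26% of its change in bond order. The same analysis yields a synchronicity of 0.92 at the transition state. On the place of the saddle point along the path, the blind forecast that the transition state would be early holds: the transition state is early.

What does it cost each molecule to reach this shape? The convention for all energies stands here: what follows is electronic energy at ωB97M-V/def2-TZVP on geometries from B3LYP-D3(BJ)/def2-SVP in the gas phase wherever nothing else is named, with each barrier counted from the separated molecules. The breakdown of the barrier asks for 20.0 kcal/mol of electronic energy to distort partner A into its transition-state shape at B3LYP-D3(BJ)/def2-SVP in the gas phase. The alkyne side requires 8.4 kcal/mol of electronic energy to distort partner B into its transition-state shape at B3LYP-D3(BJ)/def2-SVP in the gas phase. Set against these costs is an electronic interaction energy of -15.0 kcal/mol between the two distorted partners at the transition state at B3LYP-D3(BJ)/def2-SVP in the gas phase.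

The product side is reached with a reaction energy in electronic energy between the separate, relaxed molecules of the two sides at ωB97M-V/def2-TZVP//B3LYP-D3(BJ)/def2-SVP in the gas phase that comes to -49.3 kcal/mol. What remains is the height of the climb itself, for which the calculation finds a barrier in electronic energy above the separated molecules at ωB97M-V/def2-TZVP//B3LYP-D3(BJ)/def2-SVP in the gas phase that comes to 16.8 kcal/mol. Regarding that height, the blind forecast of 17.5 kcal/mol for the barrier in electronic energy above the separated molecules at ωB97M-V/def2-TZVP//B3LYP-D3(BJ)/def2-SVP in the gas phase came out 0.7 kcal/mol too high, which counts as a hit.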